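Which bonds have to be made and broken between the labelled atoms? You can read them off the reaction as drawn: `C[C:1](/[CH:3]=[N:5]/c1ccc(Cl)cc1)=[N+:8]=[N-:9]>>C[c:1]1[cH:3][n:5](-c2ccc(Cl)cc2)[n:9][n:8]1`. As drawn, from left to right, this step is a ring closure of an alpha-diazoimine to a 1,2,3-triazole.

Take the reactant along its open chain. C1 carries a methyl group and is the carbon of the diazo group: it stands double-bonded to N8, and N8 stands double-bonded to N9. N8 bears the formal positive charge and N9, the terminal atom, the formal negative one. C1 is also joined by a single bond to C3. What sits on C3? One hydrogen, and a double bond to N5, the imine nitrogen. N5 carries a phenyl ring with a chlorine para to that nitrogen.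

Now count along the chain from N9: N8, C1, C3, N5. That is five atoms, with N9 and N5 at the two ends. What has to be made? One bond: N5-N9 forms, and it joins those ends. What has to be broken? Nothing outright, because the other changes are changes of order. C3-C1 rises to a double bond, and N5-C3 and C1-N8 each drop to a single bond. What about N8-N9? Its two atoms stay joined, and that bond becomes part of the ring.

The product, `C[c:1]1[cH:3][n:5](-c2ccc(Cl)cc2)[n:9][n:8]1`, is a ring of five atoms, closed by the new N5-N9 bond. N5 now bears the chlorophenyl group and two ring bonds, and the formal charges on N8 and N9 are gone. C1 keeps its methyl group and C3 its hydrogen.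

Geometries from B3LYP-D3(BJ)/def2-SVP; on them electronic energies in the gas phase, barriers from the minimum at the reactant end of the path. From M06-2X/def2-TZVP to ωB97M-V/def2-TZVP this step's barrier goes from 11.2 kcal/mol to 9.0 kcal/mol: by -2.2 kcal/mol. The 31 steps of its class computed alike show -2.2 kcal/mol in the median for that change, eight of ten between -2.3 kcal/mol and -2.2 kcal/mol: this step lies at the upper edge of that span. What to allow for on a next step of this class computed alike: 0.1 kcal/mol around the barrier at M06-2X/def2-TZVP with the class's median added, as in eight of ten or more of these steps. For this step the sum is 9.0 kcal/mol and the barrier at ωB97M-V/def2-TZVP 9.0 kcal/mol: 0.0 kcal/mol apart, within the allowance; with nothing added the two barriers lie 2.2 kcal/mol apart; this step is itself among the 31 steps counted.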